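Bonds to make and break in `COC(=O)[C@:7]12[C@H]3C[C@H]3[C@H:5]([CH:2]=[N:1]1)[N:4]=[N:9]2>>COC(=O)[C:7]1=[N:1][CH:2]=[CH:5][C@@H]2C[C@@H]21.[N:4]#[N:9]`: C7-N9 breaks and N4-C5 breaks, no bond forms between atoms that were apart, and the rest is a shift of double bonds. N9-N4 rises from a double to a triple bond, and N4 and N9 leave as dinitrogen. C7-N1 rises to a double bond, C2-N1 drops to a single bond, and C5-C2 rises to a double bond.

The reactant has a six-membered ring of C7, N1, C2, C5, N4 and N9, and C7 and C5 are joined a second way through two carbons of a cyclopropane: one of these carbons sits on C7, its neighbour sits on C5, and the third ring member is a methylene. C7 has four non-hydrogen neighbours: N1, N9, that cyclopropane carbon and the carbon of a methyl ester group. C5 bears one hydrogen, and so does C2.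

In the organic product, N1 is the one nitrogen left, in a six-membered ring of C7, N1, C2, C5 and the two cyclopropane carbons.

30 reactions that we have computed ourselves make up a card (a summary in numbers, counted over reactions of one class) of this reaction's class: each is, as drawn, a retro-Diels-Alder loss of dinitrogen from the bridged adduct of an azine and an alkene or allene; without exception they start from the adduct of 3-methyl-1,2,4,5-tetrazine, pyridazine or a 1,2,4-triazine, and a monosubstituted alkene, an (E)-1,2-disubstituted alkene, a 1,1-disubstituted alkene or a cyclopropene; their size: 13 to 15 non-hydrogen atoms in all. Electronic energies throughout, at ωB97M-V/def2-TZVP//B3LYP-D3(BJ)/def2-SVP in the gas phase; barriers are measured from the minimum at the reactant end of the path. The barriers on the card centre on a median of 10.2 kcal/mol and, for eight of ten, stay between 9.3 kcal/mol and 12.6 kcal/mol. With each member left out in turn, the median of the others misses its barrier by 1.1 kcal/mol on the mean and comes within two kcal/mol for 83% of them. Made without this reaction, the estimate is 10.2 kcal/mol. The barrier that the calculation finds for this reaction is 11.4 kcal/mol. That lies inside the span of the card's middle eight tenths. At 1.2 kcal/mol too low, the estimate's miss is about as large as the card's mean error of 1.1 kcal/mol. The two breaking bonds go by length on the card: the shorter of each reaction with the shorter ones, the longer with the longer; at the saddle point, for the shorter breaking bond (N4-C5 here) eight of ten of the card's reactions have 1.77 Å to 1.81 Å, the card estimates 1.80 Å, and the calculation gives 1.77 Å; for the longer breaking bond (C7-N9 here) eight of ten of the card's reactions have 1.83 Å to 1.88 Å, the card estimates 1.84 Å, and the calculation gives 1.89 Å.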